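Note to self, for reading this cold later: the forecaster saw the drawn structures, the bonds that change, the level, the medium and the question asked, and it saw no number of the calculation. So it had no energy, no length and no bond order to lean on, only the two molecules as drawn.

Here is the step: `C=CC[N:9]=[N+:5]=[N-:1].Brc1ccc([C:8]#[CH:3])cc1>>C=CC[n:9]1[n:5][n:1][cH:3][c:8]1-c1ccc(Br)cc1`.

As drawn, from left to right, this step is a 1,3-dipolar cycloaddition of an azide to an alkyne.

Partner A is `C=CC[N:9]=[N+:5]=[N-:1]`, which bears N1, N5 and N9, and partner B is `[CH:3]#[C:8]c1ccc(Br)cc1`, which bears C3 and C8.

Reading the drawing: in partner A the three nitrogens form a chain. N9 carries the allyl group, N5 stands in the middle with the formal plus charge, and N1 is the open end with the formal minus charge. In partner B, C8 carries the bromophenyl ring and C3 is the terminal alkyne carbon with its hydrogen. As drawn, N9-C8 forms and N1-C3 forms. On the product side the three nitrogens and the two carbons make a five-membered ring. In that ring the allyl group on N9 and the bromophenyl ring on C8 stand on neighbouring atoms.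

From these structures the forecaster reasoned that the barrier would be set mainly by the bending of the linear azide and the linear alkyne toward the ring shape. The forecaster thought that charge transfer would count for less than that bending. The forecaster judged that the allyl group and the bromophenyl ring would do little to lower the barrier. The forecaster expected the two new bonds to differ in length at the saddle point. N1-C3 should be the shorter, because the terminal nitrogen and the terminal carbon would match electronically. N9-C8 should stay longer, on the forecaster's mistaken premise that C8 would have to give up the conjugation with its aryl ring; in fact C8 stays unsaturated and can still conjugate with that ring. The forecaster concluded that the transition state would be early, since both bonds should still be long and the two reactants should be bent only in part.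

Now to the calculation, and first the housekeeping for every energy below. The setting, unless another is named: electronic energy, B3LYP-D3(BJ)/def2-TZVP//B3LYP-D3(BJ)/def2-SVP, the gas phase, with a barrier measured from the separated molecules.

The saddle point has a single imaginary frequency of 440i cm-1, and the path runs in one stage.

Height next, and what goes into it. The 19.1 kcal/mol of electronic energy to distort partner A, the 8.1 kcal/mol of electronic energy to distort partner B and the electronic interaction energy of -15.1 kcal/mol between them add up to the barrier of 12.1 kcal/mol in electronic energy above the separated molecules at B3LYP-D3(BJ)/def2-SVP in the gas phase.

Read in the setting named above, the climb comes out as a 16.6 kcal/mol barrier above the separated molecules, in electronic energy at B3LYP-D3(BJ)/def2-TZVP//B3LYP-D3(BJ)/def2-SVP in the gas phase.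

The blind forecast of 24.0 kcal/mol for the barrier in electronic energy above the separated molecules at B3LYP-D3(BJ)/def2-TZVP//B3LYP-D3(BJ)/def2-SVP in the gas phase proved 7.4 kcal/mol too high.

Over the whole step, from the two separate molecules to the ring, the calculation has a reaction energy of -66.5 kcal/mol between the separate, relaxed molecules of the two sides, in electronic energy at B3LYP-D3(BJ)/def2-TZVP//B3LYP-D3(BJ)/def2-SVP in the gas phase.

Back to the saddle point and its two new contacts. The optimised structure places N9-C8 at 2.22 Å at the transition state; the forecast of 2.35 Å for N9-C8 proved 0.13 Å too long, which counts as a hit.

The other contact stands with N1-C3 at 2.13 Å; the forecast of 2.15 Å for N1-C3 proved 0.02 Å too long, which counts as a hit.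

For scale, the finished ring has N9-C8 at 1.37 Å at the product end of the path and N1-C3 at 1.36 Å.

Lengths are one ruler, and bond orders are the other. Charges are IAO charges and bond orders are Wiberg bond orders in the IAO basis, at B3LYP-D3(BJ)/def2-SVP.

The two new bonds carry a bond order of 0.25 for N9-C8 at the transition state and a bond order of 0.33 for N1-C3.

Inside the azide chain and the alkyne, the saddle point keeps a bond order of 1.47 for N9-N5, a bond order of 2.11 for N5-N1 and a bond order of 2.49 for C8-C3.

As for progress, N9-C8 has covered 20% of the way to its product bond order, and N1-C3 has covered 24% of the way to its product bond order.

On average the two forming bonds stand at 22% of their change in bond order.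

The blind forecast that the transition state would be early holds: the saddle point is early.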